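`[CH2:1]=[N+:6]=[N-:8].C/[CH:9]=[CH:4]/C>>C[C@H:9]1[CH2:1][N:6]=[N:8][C@@H:4]1C`

`[CH2:1]=[N+:6]=[N-:8].CO/[CH:9]=[CH:4]/C>>CO[C@@H:9]1[CH2:1][N:6]=[N:8][C@H:4]1C`

Taken from left to right as drawn, the one reaction is a 1,3-dipolar cycloaddition of a diazo compound to an alkene and so is the other.

The left-hand side of both the methyl member and the methoxy member holds diazomethane, with methylene carbon C1, central nitrogen N6 and terminal nitrogen N8, and an alkene whose double bond joins C9 and C4, with a methyl group on C4. The right-hand side of each is a single molecule with a five-membered ring of C1, C9, C4, N8 and N6. Two bonds are new on that side: C1-C9 and N8-C4. C1-N6 drops to a single bond, and so does C9-C4. The formal charges on N6 and N8 are gone. The one group that is changed stands on C9: a methyl group in the methyl member, and a methoxy group, bound through its oxygen, in the methoxy member. On each side of each reaction it sits directly on C9, an atom whose bonds change.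

Reactants and products keep the structures optimised at B3LYP-D3(BJ)/def2-SVP, where their harmonic frequencies are computed as well; one definition serves both members: right-hand side less left-hand side, taken between the separate, relaxed molecules of the two sides; which member has the lower, that is the more negative, reaction energy is said only for differences above 1.0 kcal/mol; neither the level nor the medium changes: each number is a reaction energy at B3LYP-D3(BJ)/def2-SVP in the gas phase; free energy is meant at 298.15 K, with each molecule as an ideal gas at 1 atm; a product that is one molecule has less free motion than the two reactants had, and only the free energy counts that loss of entropy.

For the reaction energy in electronic energy the calculation returns -33.0 kcal/mol for the methyl member and -29.8 kcal/mol for the methoxy member; the methyl member's reaction energy is the lower of the two, by 3.2 kcal/mol.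

Taken in free energy, the reaction energy is -15.2 kcal/mol in the methyl member's case and -12.6 kcal/mol in the methoxy member's: the methyl member is lower in reaction energy by 2.6 kcal/mol.

Subtracting the methyl member's reaction energy from the methoxy member's gives the energy of a formal exchange: the methoxy member's reaction forwards, the methyl member's backwards.

The shifts from electronic energy to free energy are +17.8 kcal/mol (the methyl member) and +17.2 kcal/mol (the methoxy member); the difference between the two changes by 0.6 kcal/mol, from +3.2 kcal/mol to +2.6 kcal/mol.

From 150 reactions of this class 132 pairs were formed and counted: signs aside, the median is 17.9 kcal/mol for a reaction energy's shift and 0.4 kcal/mol for a difference's change, and 0.8 kcal/mol bounds the change in eight pairs out of ten; ranking is possible in electronic energy for 92 pairs: in free energy the ranking comes out the same in 81, opposite in none, too close to call in 11; this pair is part of that count.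

On a further pair from this class, the difference in electronic energy serves as the estimate in free energy, to within 0.8 kcal/mol eight times out of ten; of the 92 ranked pairs the ranking survives in 81; for a single reaction energy the median shift is 17.9 kcal/mol, two times the difference's 0.4 kcal/mol or more; what is measured is the change of the kind of energy, not the error of the harmonic treatment.

This pair's own difference changes by 0.6 kcal/mol between the two settings, within the rule's 0.8 kcal/mol; the ranking is the same both times: the methyl member lies lower in electronic energy and in free energy.

How often such an estimate holds was counted on some computed cases of the class; for further cases it may hold less often.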